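The forecaster could see the drawn structures, the level, the medium and the list of bonds that change, and it could see no number of the calculation. The reaction is `C(F)(F)(F)c1cc(-c2ccccc2)nc2sc([C@@](OCC(F)(F)F)([O-:6])[NH+:10]3CCCC3)c(N)c21.c1c[nH:9][c:7](cc1)=[O:2]>>C(c1cc(-c2ccccc2)nc2sc([C@]([N:10]3CCCC3)([OH:6])OCC(F)(F)F)c(c12)N)(F)(F)F.c1[n:9][c:7]([OH:2])ccc1`.

In kind, the step is a proton relay via 2-pyridone that turns a zwitterionic tetrahedral adduct into the neutral form.

On the left, O6 bears the negative charge, N10 bears H10 and the positive charge, and both atoms are bonded to one carbon. In the pyridone, N9 bears H9 and C7 bears O2. Two bonds form, O6-H9 and H10-O2, and two break, N10-H10 and N9-H9. O2-C7 becomes a single bond. What has to be known? How high does the barrier lie, and where does H10 stand at the transition state?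

The forecaster judged the charge-separated substrate to be poorly stabilised. It reasoned that O6 should be extremely basic and that the proton on N10 should be quite acidic. Removing both charges should release a great deal of energy, and the forecaster concluded that the barrier should be low. It pictured H9 reaching O6 first. That should leave O2 ready to strip H10 from N10. The highest point was thought to belong to the transfer of H10. The forecaster expected H10 to sit closer to N10 than to O2 at that point, with N10-H10 moderately stretched.

An energy needs a stated setting. The zero is the path's first minimum, in gas-phase electronic energy, unless noted; at the reactant end the molecules lie together as a single complex. The origin of the energies and coordinates is a neural network potential named OrbMol v2.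

What does the step cost or return overall? As drawn, it has a reaction energy of 0.9 kcal/mol from one end of the path to the other, with the products still together as one complex. At this level and from this zero, the step is slightly uphill, so the guess of a large release of energy did not hold. And how high is the climb between the two sides? The computation shows a 5.2 kcal/mol barrier. The blind guess of 2.5 kcal/mol for the barrier lies 2.7 kcal/mol under the calculated value. One starting conformer underlies the barrier.

What, then, does the transition state look like? Take the ring proton H9. The pyridone has N9-H9 at 1.05 Å at the reactant end of the path. The saddle point shows an N9-H9 length of 1.36 Å at the saddle, beside an O6-H9 distance of 1.15 Å at the transition state. The product has O6-H9 at 0.99 Å in the path's last minimum.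

Lengths alone leave open how much of each bond remains, so a second measure is needed. The Wiberg bond orders were taken from GFN2-xTB. Around H9 they give N9-H9 with a bond order of 0.36 at the saddle and O6-H9 with a bond order of 0.51. In the pyridone ring they give O2-C7 with a bond order of 1.37. Around H10 they give N10-H10 with a bond order of 0.70 and H10-O2 with a bond order of 0.19.

What remains is the geometry around H10. The optimised structures have N10-H10 at 1.04 Å at the path's reactant end and N10-H10 measuring 1.09 Å at the saddle. The forecast of 1.17 Å for N10-H10 is 0.08 Å longer than the calculated value. The partner bond shows H10-O2 measuring 1.01 Å at the path's product end and H10-O2 measuring 1.49 Å at the saddle point. The forecast of 1.40 Å for H10-O2 is 0.09 Å shorter than the calculated value. The potential imitates ωB97M-V in def2-TZVPD. A shift fitted to DFT on similar steps lowered the energy of the saddle point by three tenths of a kcal/mol.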